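The bonds to watch in `C1CC([C@@H:5]2[C@H:7]3[CH:3]=[CH:10][C@H:4]([CH:9]=[CH:2]3)[CH2:8]2)C1>>[cH:10]1[cH:3][cH:7][cH:2][cH:9][cH:4]1.C1CC([CH:5]=[CH2:8])C1` are C7-C5 and C4-C8: both break. Together they tie the two-carbon bridge, C5 and C8, to the bridgehead atoms C7 and C4. C5 carries the cyclobutyl group, and that four-membered ring stays untouched. With both bonds gone, C8-C5 rises to a double bond, and this gives the alkene on the right. The other six atoms, C7, C3, C10, C4, C9 and C2, form a ring with two double bonds, at C3-C10 and C9-C2, and they end as the benzene ring. The step drawn here, read from left to right, is a retro-Diels-Alder loss of an alkene from a bicyclooctadiene to an arene.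

Anyone planning to unmask an arene this way has two open questions. How high is the barrier? And how much does that number change from one level of theory to another?

The saddle point and the minima on both sides were optimised at B3LYP-D3(BJ)/def2-SVP, and each of the other levels is a single point on those structures. Barriers are counted from the reactant at its lowest located minimum; unless something else is named they are given in electronic energy, in the gas phase, at B3LYP-D3(BJ)/def2-SVP. On that footing, the bicyclic reactant faces a 27.7 kcal/mol barrier in electronic energy above the reactant at its lowest located minimum at B3LYP-D3(BJ)/def2-SVP in the gas phase. The full step, read from left to right, carries a -5.6 kcal/mol reaction energy in electronic energy between the separate, relaxed molecules of the two sides at B3LYP-D3(BJ)/def2-SVP in the gas phase.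

Next, on those same structures, the bicyclic reactant faces a 31.9 kcal/mol barrier in electronic energy above the reactant at its lowest located minimum at PBE0-D3(BJ)/def2-TZVP//B3LYP-D3(BJ)/def2-SVP in the gas phase. For the full step, the calculation has a -0.2 kcal/mol reaction energy in electronic energy between the separate, relaxed molecules of the two sides at PBE0-D3(BJ)/def2-TZVP//B3LYP-D3(BJ)/def2-SVP in the gas phase. Set against B3LYP-D3(BJ)/def2-SVP, PBE0-D3(BJ)/def2-TZVP//B3LYP-D3(BJ)/def2-SVP raises the barrier, counted from the reactant at its lowest located minimum, by 4.2 kcal/mol, both in electronic energy in the gas phase.

On those structures once again, the bicyclic reactant faces a 34.6 kcal/mol barrier in electronic energy above the reactant at its lowest located minimum at ωB97X-D/def2-TZVP//B3LYP-D3(BJ)/def2-SVP in the gas phase. The full step carries a -3.4 kcal/mol reaction energy in electronic energy between the separate, relaxed molecules of the two sides at ωB97X-D/def2-TZVP//B3LYP-D3(BJ)/def2-SVP in the gas phase. Set against B3LYP-D3(BJ)/def2-SVP, ωB97X-D/def2-TZVP//B3LYP-D3(BJ)/def2-SVP raises the barrier, counted from the reactant at its lowest located minimum, by 6.9 kcal/mol, both in electronic energy in the gas phase.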